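The bonds that have to break in `COC(=O)[C:1]1=[C:4](C)[CH2:8][C:5](=[O:6])[CH2:2]1>>COC(=O)[C:1]([C:4](C)=[CH2:8])=[CH2:2].[C-:5]#[O+:6]` are C8-C5 and C2-C5. As drawn, from left to right, this step is a cheletropic loss of carbon monoxide from a cyclic ketone to a diene. The left side holds one molecule, `COC(=O)[C:1]1=[C:4](C)[CH2:8][C:5](=[O:6])[CH2:2]1`, a five-membered cyclic ketone with one carbon-carbon double bond in its ring. Its carbonyl carbon C5 bears O6 and is joined in the ring to the two methylene carbons C8 and C2. The other two ring atoms, C1 and C4, share the double bond: C1 carries the methyl ester group and is bonded to C2, while C4 carries a methyl group and is bonded to C8. The right side holds two molecules. One is the open-chain diene `[CH2:8]=[C:4](C)[C:1](=[CH2:2])C(=O)OC`, with C8 and C2 as its two methylene ends. The other is carbon monoxide, `[C-:5]#[O+:6]`, made up of C5 and O6, with a formal negative charge on C5 and a formal positive charge on O6. The product side joins no pair of atoms that was apart on the reactant side. C8-C4 rises to a double bond, and C1-C2 rises to a double bond. C4-C1 drops to a single bond, and C5-O6 rises to a triple bond. The comparison is of electronic energies in the gas phase; both levels are run on one set of geometries, from B3LYP-D3(BJ)/def2-SVP; reaction energies are differences between the separate, relaxed molecules of the two sides. At B3LYP-D3(BJ)/def2-SVP this step's reaction energy is 35.8 kcal/mol; at B3LYP-D3(BJ)/def2-TZVP it is 29.6 kcal/mol: the reaction energy shifts by -6.2 kcal/mol. Within the class, over 454 counted steps, shifts run from -6.9 kcal/mol to -5.6 kcal/mol in eight cases of ten, with a median of -6.3 kcal/mol; this step, one of those counted, lies inside that span. Given a further step of the class, its reaction energy at B3LYP-D3(BJ)/def2-SVP less 6.3 kcal/mol stands for the one at B3LYP-D3(BJ)/def2-TZVP, usually to within 0.7 kcal/mol (how far that span reaches from its median); that margin is on the change of level alone. On this step: 35.8 kcal/mol less 6.3 kcal/mol gives 29.5 kcal/mol, where B3LYP-D3(BJ)/def2-TZVP gives 29.6 kcal/mol; the difference, 0.1 kcal/mol, is inside the margin.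

How often such an estimate holds was counted on some computed cases of the class; for further cases it may hold less often.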